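`N[NH:7][CH2:9][NH:4][CH:2]=O`

Four atoms make up the ring in which everything happens: N7, C9, N4 and C2. In the reactant `N[NH:7][CH2:9][NH:4][CH:2]=O` three of its sides are bonds as drawn. N7 is joined to C9, C9 to N4, and N4 to the formyl carbon C2. The fourth side, between N7 and C2, is open.

What must change can be read off the reaction `N[NH:7][CH2:9][NH:4][CH:2]=O>>[NH:4]=[CH2:9].N[NH:7][CH:2]=O`. N7-C2 forms, and the formyl group ends up on the hydrazine nitrogen. N4-C2 breaks, and the amide nitrogen gives up its formyl group. C9-N7 breaks, and the methylene carbon is cut free of the hydrazine part. C9-N4 rises to a double bond. The products are the imine `C=N` and the formyl hydrazine `NNC=O`.

Three questions are open. Does the path pass through a resting place, or is it a single climb and descent? Where on it does the transition state lie? And how high is the barrier of an exchange within a ring of four atoms?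

Two conventions are needed for what comes next. On the bonds, bond orders are Wiberg bond orders in the IAO basis. On the energies, the level is B3LYP-D3(BJ)/def2-SVP in the gas phase and the energies are given in electronic energy, unless something else is named; a barrier is counted from the minimum at the reactant end of the path.

The shape of the path is settled at once: the path runs in one stage.

The place to look now is the open side of the ring, N7 to C2, and beside it the two bonds that are to be given up. How do these three stand at a point near the reactant end, and what does it cost to be there? In the calculation, 23% into the stretch of the path in which the bonds change, the electronic energy at B3LYP-D3(BJ)/def2-SVP in the gas phase stands at 39.3 kcal/mol above the minimum at the reactant end of the path; N7-C2 is 2.02 Å long (bond order 0.24), N4-C2 is 1.50 Å long (0.92), C9-N7 is 1.47 Å long (0.97).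

Next comes the position of the top. Along the computed path, the transition state comes at 65% of the stretch of the path in which the bonds change. A second measure looks at the bonds themselves: judged by how far the bond changes have come, the transition state is central.

For each of the three bonds there is a mark on the path that can be given. N7-C2 reaches half of its change at 50% of the stretch of the path in which the bonds change. N4-C2 reaches half of its change at 51% of that stretch. C9-N7 reaches half of its change at 66% of that stretch.

Now the height. The saddle point stands for a 65.3 kcal/mol barrier in electronic energy above the minimum at the reactant end of the path at B3LYP-D3(BJ)/def2-SVP in the gas phase. An energy on the same geometry with the second method yields a 65.4 kcal/mol barrier in electronic energy above the minimum at the reactant end of the path at ωB97M-V/def2-TZVP//B3LYP-D3(BJ)/def2-SVP in the gas phase.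

What remains is the product end. There the thing to look at is whether the ring still has four sides, or whether the two fragments already stand apart, with the formyl carbon held by N7 alone. How long are N4-C2 and C9-N7 by then, and what is left of their bond orders? Close to the end of the stretch, 97% into the stretch of the path in which the bonds change, the electronic energy at B3LYP-D3(BJ)/def2-SVP in the gas phase stands at 37.0 kcal/mol above the minimum at the reactant end of the path; N7-C2 is 1.40 Å long (bond order 1.10), N4-C2 is 2.44 Å long (0.03), C9-N7 is 2.34 Å long (0.05).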